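The forecaster saw the two drawn structures, the list of bonds that change, and the level and medium of the calculation; it saw no energy, no distance and no bond order. The reactant is `C=[C:5](O)/[N+:6](=C\N)[O-:9]` and the product is `C=[C:5](O)[O:9]/[N:6]=C/N`. In the reactant C5 is bonded to N6, which carries a formal positive charge, and N6 is bonded to O9, which carries a formal negative charge. C5 also bears a hydroxyl group and a double bond to a terminal methylene group. In the product the formal charges are gone. Between the two pictures C5-N6 breaks and C5-O9 forms. N6 and O9 are neighbours, so the three reacting atoms make a ring of three atoms at the saddle point.

The forecaster reasoned that C5 would carry partial positive character while partly bonded to both N6 and O9. It reasoned that the hydroxyl oxygen and what it mistook for a vinyl group on C5 (C5 is itself one of the alkene carbons) could both donate into that centre, and that this should make the shift cheaper than that of a plain alkyl group. The amino group on the other carbon was thought to make N6 less willing to release C5 in the reactant, and it was thought to stabilise the carbon-nitrogen double bond of the product. In the forecaster's view these two effects would largely cancel. The forecaster judged a shift between two adjacent heteroatoms through a tight three-membered arrangement to be costly in itself, so it expected the barrier to stay below that of an unactivated alkyl group. Both partial bonds were expected to be stretched at the saddle point, with C5-N6 guessed a little shorter than C5-O9. The forecaster argued that the geometric constraint of the three-centre bridge would keep the transition state central, although it expected the product to lie below the reactant.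

Geometry comes before energy. The calculation gives 1.59 Å for C5-N6 and 1.67 Å for C5-O9 at the transition state. For what follows, charges are IAO charges and bond orders are Wiberg bond orders in the IAO basis, at B3LYP-D3(BJ)/def2-SVP on the data set's geometries. The calculation gives a bond order of 0.63 for C5-N6 at the transition state and a bond order of 0.51 for C5-O9. On the share of each change: C5-N6 stands at 33% of its change in bond order, and C5-O9 stands at 47% of its change in bond order. As a mean over both, on average the two forming and breaking bonds stand at 40% of their change in bond order. The charge pattern of the three-membered ring is given by a charge of 0.43 e on C5, a charge of -0.06 e on N6 and a charge of -0.44 e on O9.

The question of height needs a convention: unless something else is named, an energy here is an electronic energy at B3LYP-D3/TZVP in the gas phase, and a barrier is counted from the reactant as the data set optimised it on its own. The RGD1 data set gives the energies, at B3LYP-D3/TZVP; ours, on the set's geometries, are the bond orders and charges, at B3LYP-D3(BJ)/def2-SVP; the set assigned the saddle point to this reaction with a trained classifier, and it reports no path followed from it at a DFT level. The data set lists this step in the opposite direction: the side told here as the reactant is the one that it lists as the product, and the barrier told here is counted from the data set's own energies of the saddle point and of that side. For the shift of C5 the calculation gives a barrier of 44.0 kcal/mol in electronic energy at B3LYP-D3/TZVP in the gas phase (above the reactant as the data set optimised it on its own). The balance between the two sides comes out as a -14.2 kcal/mol reaction energy in electronic energy at B3LYP-D3/TZVP in the gas phase (between the molecules of the two sides, each as the data set optimised it on its own). For the back reaction the calculation gives a reverse barrier of 58.2 kcal/mol in electronic energy at B3LYP-D3/TZVP in the gas phase (above the product as the data set optimised it on its own).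

The verdicts are taken item by item. On the height: the blind forecast of 36.0 kcal/mol for the barrier in electronic energy at B3LYP-D3/TZVP in the gas phase (above the reactant as the data set optimised it on its own) was 8.0 kcal/mol too low. On the breaking bond: the blind forecast of 1.90 Å for C5-N6 at the transition state was 0.31 Å too long. On the forming bond: the forecast of 2.00 Å for C5-O9 was 0.33 Å too long. On the position of the saddle point: the blind forecast that the transition state would be central holds: this is a central transition state.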